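The forecaster had the two drawn structures, the four bonds that change, and the method and medium of the calculation. It had no geometry of the saddle point and no energy of any kind.

The reactant is `C=N[C@@H](N)C(C)(C)O`, with labels `C=[N:9][C@@H:8](N)[C:7](C)(C)[OH:3]`, and the product is `C=[N:9][C:7](C)(C)[C@@H:8](N)[OH:3]`. C7 and C8 are neighbours. In the reactant C7 carries two methyl groups and the hydroxyl oxygen O3, while C8 carries an amino group and the imine nitrogen N9. In the product the two groups have changed places. C8-N9 breaks and C7-O3 breaks. C8-O3 forms and C7-N9 forms. The four reacting atoms make a ring of four at the saddle point.

The forecaster pictured both migrating groups bridging the two carbons in one motion. It reasoned that neither group is a good bridging partner. The forecaster thought that the oxygen could bridge two carbons only by taking on positive character. It thought that the nitrogen would have to share its lone pair between two carbons while keeping its double bond. The forecaster argued that the amino group on C8 and the methyl groups on C7 would steady positive charge on their carbons, and it expected that help to trim the barrier without making the step cheap. On the look of the transition state, the forecaster judged the two sides to be about equal in stability. It concluded that the transition state should be central. The forecaster expected the bridging oxygen to sit at about equal distances from C7 and C8, with the forming contact expected to be slightly the longer one.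

Now the calculated geometry. The saddle point shows 2.41 Å for C8-N9 and 2.06 Å for C7-O3 and 2.14 Å for C8-O3 and 2.21 Å for C7-N9 at the transition state. On the two contacts of the oxygen: C7-O3 at the transition state, 2.06 Å, is shorter than C8-O3, 2.14 Å.

The lengths alone leave open how much bonding remains in each contact. A word on terms: by bond order is meant the Wiberg bond order in the IAO basis, by charge the IAO charge, at B3LYP-D3(BJ)/def2-SVP on the data set's geometries. The two breaking bonds come out with a C8-N9 bond order of 0.18 at the transition state and a C7-O3 bond order of 0.31. The two forming bonds come out with a C8-O3 bond order of 0.22 and a C7-N9 bond order of 0.28. At carbon C8, at the transition state, C8-O3 is less advanced than C8-N9. At carbon C7, C7-O3 is further along than C7-N9 at the transition state. Over the whole ring, on average the four forming and breaking bonds stand at 50% of their change in bond order at the transition state. The charges give O3 with a charge of -0.74 e and N9 with a charge of -0.41 e, and for the carbons C7 with a charge of 0.24 e and C8 with a charge of 0.14 e. By its charge and its low bond orders to both carbons, O3 looks more like a loosely held hydroxide than the bridge with positive character that the forecaster pictured.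

That leaves the question of how high the saddle point stands. On the energies, what follows is electronic energy at B3LYP-D3/TZVP in the gas phase wherever nothing else is named, with each barrier counted from the reactant as the data set optimised it on its own. The RGD1 data set reports no path followed from this saddle point at a DFT level; it assigned the saddle point to this reaction with a trained classifier; the energies, at B3LYP-D3/TZVP, are the set's own, and the bond orders and charges are ours, at B3LYP-D3(BJ)/def2-SVP on the set's geometries. The data set lists this step in the opposite direction: the side told here as the reactant is the one that it lists as the product, and the barrier told here is counted from the data set's own energies of the saddle point and of that side. The calculation gives a 77.7 kcal/mol barrier in electronic energy at B3LYP-D3/TZVP in the gas phase (above the reactant as the data set optimised it on its own). For the way back it gives a reverse barrier of 78.3 kcal/mol in electronic energy at B3LYP-D3/TZVP in the gas phase (above the product as the data set optimised it on its own). For the two sides the calculation gives a reaction energy in electronic energy at B3LYP-D3/TZVP in the gas phase (between the molecules of the two sides, each as the data set optimised it on its own) that comes to -0.6 kcal/mol.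

Now the verdicts, item by item. On the height: the blind forecast of 58.0 kcal/mol for the barrier in electronic energy at B3LYP-D3/TZVP in the gas phase (above the reactant as the data set optimised it on its own) came out 19.7 kcal/mol too low. On the position of the saddle point: the blind forecast that the transition state would be central holds: the saddle point is central. On the breaking contact of the oxygen: the blind forecast of 1.95 Å for C7-O3 at the transition state came out 0.11 Å too short, which counts as a hit. On its forming contact: the forecast of 2.00 Å for C8-O3 came out 0.14 Å too short, which counts as a hit.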